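Let us start with what we have on the board: `c1c(cncc1)Oc1cc(cc(N2S(=O)(c3c(cccc3)C2)=O)c1)[C:1]#[CH:5].c1c(ccc(c1)OC)[N:3]=[N+:8]=[N-:9]>>N1(S(=O)(=O)c2c(C1)cccc2)c1cc(-[c:1]2[n:9][n:8][n:3]([cH:5]2)-c2ccc(cc2)OC)cc(c1)Oc1cccnc1`. This is a cycloaddition of an azide to a terminal alkyne that gives the 1,4-triazole.

We look at the left side first. The substrate has a benzene ring with three groups on it, set meta to one another. One is the alkyne, with C1 on the ring and the terminal hydrogen on C5. One is an ether oxygen that carries a pyridine ring. The third is the nitrogen of a five-membered ring that also holds a sulfonyl group. The anisyl azide has its chain of N3, N8 and N9 para to the methoxy group, with N3 on the ring and N9 at the open tip. On the right we draw a new five-membered ring, the triazole. C5-N3 forms and C1-N9 forms.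

How high should this be, and how long should those new contacts be at the saddle point? The forecaster was given the structures, the bonds that change, the method and what was asked, but no number.

The forecaster reasoned that distortion would be the main cost of the barrier. It expected the azide to have to bend away from linearity and the alkyne to have to bend at both carbons. The forecaster judged that neither partner was strongly activated. It thought the methoxy group made the azide slightly richer in electrons. It judged the groups on the alkyne's ring only mildly withdrawing. The polarisation should therefore be small, and the barrier should sit close to that of a plain aryl azide with a plain aryl alkyne. The forecaster reasoned that the large partners would partly lose their contacts in the tight arrangement, and that this would add some cost. It expected some of those contacts to remain.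

For the lengths, the forecaster reasoned that the terminal nitrogen N9 would bend readily toward its partner, and that this would shorten its bond. N3 should be more encumbered by the anisyl ring, and its lone pair should be less directed. The forecaster concluded that C1-N9 would be modestly shorter than C5-N3.

Now we turn to the energies. Behind structures and energies stands the neural network potential OrbMol v2. The potential approximates ωB97M-V/def2-TZVPD. Energies and geometries both include a correction from a small network trained on similar steps at the potential's target DFT level. The scale is gas-phase electronic energy, from the complex of both partners.

The step faces a 26.4 kcal/mol barrier. The blind forecast of 24.0 kcal/mol for the barrier turned out 2.4 kcal/mol too low. For the step as a whole, we write down an energy change of -66.6 kcal/mol, between the minima at either end. The start is one located arrangement of the partners, in one conformer, which need not be the lowest.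

Next we draw the transition state itself. Charges and Wiberg bond orders were taken from GFN2-xTB. Along the azide chain we have an N3-N8 bond order of 1.43 in the transition state and an N8-N9 bond order of 2.09. Between the alkyne carbons the calculation gives a C5-C1 bond order of 2.53. For the new contacts we note a C5-N3 bond order of 0.26 and a C1-N9 bond order of 0.25.

For comparison, we put the product's distances on the board, with a C5-N3 length of 1.35 Å at the product end of the path and C1-N9 measuring 1.36 Å at the product end of the path.

Now the distances in the optimised transition state. At N3 we have a C5-N3 distance of 2.10 Å in the transition structure. The forecast of 2.18 Å for C5-N3 lay 0.08 Å too long. Over at N9 the board gets C1-N9 measuring 2.18 Å in the transition structure. The forecast of 2.10 Å for C1-N9 ended up 0.08 Å too short. The guess that C1-N9 would be shorter than C5-N3 did not hold.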